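In `CO[C@H:9]1[C:2](=O)[CH:5]=[C:3]1[N+](=O)[O-]>>CO/[CH:9]=[C:3](/[N+](=O)[O-])[CH:5]=[C:2]=O`, one bond has to go and no new pair of atoms is joined: C2-C9 breaks. The other three changes lie along the chain of carbons that remains. C2-C5 rises to a double bond, C5-C3 drops to a single bond, and C3-C9 rises to a double bond. The reactant is a four-membered ring that carries a ketone, a methoxy group and a nitro group, and breaking one ring bond leaves an open chain of four carbons.

As drawn, from left to right, this step is an electrocyclic ring opening of a cyclobutenone to a vinylketene.

Three things are open. How high is the barrier of this step? From which point on the energy surface is that height counted? And how far does the figure move when the level of theory changes while the geometries stay the same?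

A number needs its convention, and here unless something else is named, an energy here is an electronic energy at ωB97M-V/def2-TZVP on geometries from B3LYP-D3(BJ)/def2-SVP in the gas phase, and a barrier is counted from the reactant at its lowest located minimum. The calculation finds a barrier of 31.4 kcal/mol in electronic energy above the reactant at its lowest located minimum at ωB97M-V/def2-TZVP//B3LYP-D3(BJ)/def2-SVP in the gas phase.

The path through the saddle point also has a minimum at its reactant end, a starting point of its own. Counted from there, the same saddle point has a barrier of 30.8 kcal/mol in electronic energy above the minimum at the reactant end of the path at ωB97M-V/def2-TZVP//B3LYP-D3(BJ)/def2-SVP in the gas phase.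

The next question concerns the level of theory, with every geometry held fixed. On the geometries optimised at B3LYP-D3(BJ)/def2-SVP, the saddle point's and those of the minima on both sides, the barrier in electronic energy above the reactant at its lowest located minimum in the gas phase comes to 26.3 kcal/mol at B3LYP-D3(BJ)/def2-SVP, 27.5 kcal/mol at B3LYP/6-31G(d), 30.2 kcal/mol at M06-2X/6-311+G(d,p), 30.0 kcal/mol at M06-2X/def2-TZVP and 31.4 kcal/mol at ωB97M-V/def2-TZVP. Each of these figures can be set against the level at which the geometries were optimised. Taken against that reference, going from B3LYP-D3(BJ)/def2-SVP to B3LYP/6-31G(d)//B3LYP-D3(BJ)/def2-SVP, in electronic energy in the gas phase, raises the barrier, counted from the reactant at its lowest located minimum, by 1.2 kcal/mol. Likewise, going from B3LYP-D3(BJ)/def2-SVP to M06-2X/6-311+G(d,p)//B3LYP-D3(BJ)/def2-SVP, in electronic energy in the gas phase, raises the barrier, counted from the reactant at its lowest located minimum, by 4.0 kcal/mol. On the same footing, going from B3LYP-D3(BJ)/def2-SVP to M06-2X/def2-TZVP//B3LYP-D3(BJ)/def2-SVP, in electronic energy in the gas phase, raises the barrier, counted from the reactant at its lowest located minimum, by 3.8 kcal/mol.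

What remains is where the step ends. The open chain `CO/[CH:9]=[C:3](\[CH:5]=[C:2]=O)[N+](=O)[O-]` has C2 joined to oxygen and to C5 by double bonds, the methoxy group on C9 and the nitro group on C3. The step has a reaction energy in electronic energy between the minima at the two ends of the path at ωB97M-V/def2-TZVP//B3LYP-D3(BJ)/def2-SVP in the gas phase that comes to -10.5 kcal/mol. The step also shows a reaction energy in electronic energy between the minima at the two ends of the path at B3LYP-D3(BJ)/def2-SVP in the gas phase that comes to -14.3 kcal/mol.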